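In `O=C1CCC[CH:5]=[C:4]1Cl`, a ring of six carbons, C4 carries a chlorine and stands next to the ketone carbon of the ring, and C5, its partner in the double bond, carries one hydrogen and a ring methylene. In `[CH2:7]=[O+:8][O-:1]`, C7 is a methylene end joined to O8, which bears the formal positive charge, and the terminal oxygen O1 bears the formal negative charge.

What do these two molecules make? The step as drawn is `[CH2:7]=[O+:8][O-:1].O=C1CCC[CH:5]=[C:4]1Cl>>O=C1CCC[C@@H:5]2[CH2:7][O:8][O:1][C@:4]12Cl`. The step drawn here, read from left to right, is a 1,3-dipolar cycloaddition of a carbonyl oxide to an alkene.

Which bonds are new? Two bonds form: C7-C5 joins the methylene end to the ring carbon with the hydrogen, and O1-C4 joins the terminal oxygen to the ring carbon with the chlorine.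

Which bonds are gone? None is lost outright in the drawing: C7-O8 drops to a single bond, and C5-C4 drops to a single bond. The formal charges on O8 and O1 are gone.

What stands on the product side? One molecule, `O=C1CCC[C@@H:5]2[CH2:7][O:8][O:1][C@:4]12Cl`, with a new ring of five atoms, C5, C7, O8, O1 and C4, that shares C4 and C5 with the ring of six. C4 now bears both the chlorine and O1, C5 bears its hydrogen and C7, and both carbons are drawn as stereocentres.

By reaction energy is meant the difference between the separate, relaxed molecules of the two sides; the geometries come from B3LYP-D3(BJ)/def2-SVP and stay the same at both levels; the comparison is of electronic energies in the gas phase.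

From B3LYP/def2-SVP to B3LYP-D3(BJ)/def2-SVP this step's reaction energy goes from -57.7 kcal/mol to -64.0 kcal/mol, a shift of -6.3 kcal/mol.

For this class (241 counted steps), the shift has its median at -5.2 kcal/mol; -6.5 kcal/mol to -4.5 kcal/mol holds eight of ten; this step is among those counted and lies inside that span.

As to a further step of the class, its reaction energy at B3LYP/def2-SVP less 5.2 kcal/mol stands for the one at B3LYP-D3(BJ)/def2-SVP, with a margin of 1.3 kcal/mol (how far that span reaches from its median); what the margin covers is the shift's spread among the counted steps, not the error of either level.

Applied to this step, the rule turns -57.7 kcal/mol into -62.9 kcal/mol (less 5.2 kcal/mol); the value computed at B3LYP-D3(BJ)/def2-SVP is -64.0 kcal/mol, 1.1 kcal/mol away, inside the margin.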